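Where, between the open chain and the ring, does the saddle point of this step lie? I start with the drawing: `N#C[C:5](=[CH2:6])[CH-:4][N+:8]#[C:2]c1ccco1>>N#C[C:5]1=[CH:4][N:8]=[C:2](c2ccco2)[CH2:6]1`. As drawn, from left to right, this step is a 1,5-electrocyclisation of a C-vinyl nitrile ylide.

I read the left side atom by atom. C5 carries the cyano group and is double-bonded to the methylene end, C6. C5 is also bonded to C4, which bears the formal negative charge. C4 is bonded to N8, which bears the formal positive charge. N8 is triple-bonded to C2, and C2 carries the furan ring.

Now the right side. One bond forms: C2-C6. The ring that closes has five members: C2, N8, C4, C5 and C6. Nothing breaks as drawn. C5-C6 is drawn double and drops to a single bond. C4-C5 is drawn single and rises to a double bond. C2-N8 is drawn triple on the left and double on the right. C4-N8 is drawn single on both sides, and I leave that bond to the calculation.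

The furan ring sits on one end of the new bond. The cyano group sits on the atom next to the other end. I have my questions. How close do the two ends stand at the top? How much has each bond changed there? Does charge shift on the two ends? How high is the climb, and where does the step end?

I take the gap. The saddle structure has C2-C6 at 2.44 Å at the transition state, and the ring has C2-C6 at 1.51 Å at the product end of the path.

Now the bonding. Bond orders are Wiberg bond orders in the IAO basis and charges are IAO charges, at B3LYP-D3(BJ)/def2-SVP. C2-C6 stands at 24% of its change in bond order at the transition state. The optimised structure has a C2-C6 bond order of 0.32, a C5-C6 bond order of 1.50 and a C4-C5 bond order of 1.27. I turn to the two bonds at N8. Here the calculation finds a C2-N8 bond order of 1.78 and a C4-N8 bond order of 1.44.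

Next, the charges on the two ends. C2 starts with a charge of -0.03 e on C2 at the reactant end of the path and arrives with a charge of 0.03 e on C2 at the transition state. C6 starts with a charge of -0.28 e on C6 at the reactant end of the path and arrives with a charge of -0.30 e on C6 at the transition state.

I can answer my opening question now: the saddle point is early. I also have the shape of the path: along the path the bonds change in one stage.

That leaves the energies. Unless the sentence names something else, read every energy as electronic energy at ωB97M-V/def2-TZVP on geometries from B3LYP-D3(BJ)/def2-SVP in the gas phase and every barrier as measured from the reactant at its lowest located minimum. The climb comes out as a 9.2 kcal/mol barrier above the reactant at its lowest located minimum, in electronic energy at ωB97M-V/def2-TZVP//B3LYP-D3(BJ)/def2-SVP in the gas phase. The step ends with a -51.8 kcal/mol reaction energy between the reactant and the product, each at its lowest located minimum, in electronic energy at ωB97M-V/def2-TZVP//B3LYP-D3(BJ)/def2-SVP in the gas phase.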